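Question: for the step `C[C:4]1=[C:3](N)[CH2:1][CH:6]=NC1>>C[C:4]1([C:3](N)=[CH2:1])CN=[CH:6]1`, what would a reader of the structures alone forecast for the barrier, for the lengths of the two changing bonds and for the position of the transition state, and what does the calculation give?

The forecaster thought at once of a ring contraction in which the imine carbon shifts from one end of an allylic unit to the other. The forecaster reasoned that such a one-step shift of a carbon substituent has no easy geometry open to it, so that its transition state should have two stretched partial bonds. It reasoned that the amino group at the middle of the allylic unit should take something off the cost, but that the shift would remain expensive. The forecaster thought that the methyl group on the carbon receiving the new bond would add somewhat to the cost. From these considerations the forecaster inferred its value for the barrier. The forecaster judged the four-membered product ring to be costly and expected the step to be endothermic. It reasoned that an endothermic step should have a transition state resembling the product, so it expected a late one. The forming bond was therefore expected to be the shorter of the two, and the breaking bond was expected to be the longer.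

Now the structures themselves. The reactant `C[C:4]1=[C:3](N)[CH2:1][CH:6]=NC1` is a six-membered ring that holds one nitrogen atom. In it C6, the imine carbon, is bonded to the methylene carbon C1. C1 is bonded to C3, which bears the amino group. C3 is joined by a double bond to C4, which bears the methyl group. The product `[CH2:1]=[C:3](N)[C:4]1(C)[CH:6]=NC1` is a four-membered ring. Between the two pictures C4-C6 forms and C1-C6 breaks. C1-C3 rises to a double bond, and C3-C4 drops to a single bond. In the product C4 carries four carbon substituents, and C1 is a methylene group outside the ring. The four reacting atoms C1, C3, C4 and C6 form a ring of four at the transition state.

For the geometry of that four-membered arrangement the calculation gives 2.07 Å for C4-C6 and 2.14 Å for C1-C6 at the transition state. A word on terms is needed next: by bond order is meant the Wiberg bond order in the IAO basis, by charge the IAO charge, at B3LYP-D3(BJ)/def2-SVP on the data set's geometries. The calculation then gives a bond order of 0.41 for C4-C6 at the transition state and a bond order of 0.33 for C1-C6. Within the allylic unit it gives a bond order of 1.24 for C1-C3 and a bond order of 1.19 for C3-C4. On how far each of the two bonds to C6 has changed: C4-C6 has made 41% of its change in bond order, and C1-C6 has made 67% of its change in bond order. On their average: the two forming and breaking bonds have made 54% of their change in bond order on average.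

The energies come next, and their convention has to be fixed: energies are given in electronic energy at B3LYP-D3/TZVP in the gas phase, unless something else is named, and a barrier is counted from the reactant as the data set optimised it on its own. Bond orders and charges are ours, at B3LYP-D3(BJ)/def2-SVP on the geometries of the RGD1 data set; the energies are that set's own, at B3LYP-D3/TZVP; the set assigned the saddle point to this reaction with a trained classifier, and it reports no path followed from it at a DFT level. For the forward direction the calculation gives a barrier of 95.9 kcal/mol in electronic energy at B3LYP-D3/TZVP in the gas phase (above the reactant as the data set optimised it on its own). Between the two sides it gives a 29.1 kcal/mol reaction energy in electronic energy at B3LYP-D3/TZVP in the gas phase (between the molecules of the two sides, each as the data set optimised it on its own). For the way back it gives a reverse barrier of 66.8 kcal/mol in electronic energy at B3LYP-D3/TZVP in the gas phase (above the product as the data set optimised it on its own).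

The verdicts follow item by item. On the barrier: the blind forecast of 55.0 kcal/mol for the barrier in electronic energy at B3LYP-D3/TZVP in the gas phase (above the reactant as the data set optimised it on its own) lies 40.9 kcal/mol under the calculated value. On the forming bond: the blind forecast of 2.00 Å for C4-C6 at the transition state is 0.07 Å shorter than the calculated value and counts as a hit. On the breaking bond: the forecast of 2.30 Å for C1-C6 is 0.16 Å longer than the calculated value. On the position of the transition state: the blind forecast that the transition state would be late does not hold: this is a central transition state.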